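`Clc1cccc(-c2cc[c:6]([N:8]=[N+:3]=[N-:9])[n:7]c2)c1`

Notes to self on this one. C6 of the pyridine ring carries the azide group, and its neighbour in the ring is N7, the pyridine nitrogen, which bears no group in the reactant. The azide chain runs N8, N3, N9: N8 sits on C6, N3 is the middle atom with the formal plus charge, and N9 is the end atom with the formal minus charge. The reactant is `[N-:9]=[N+:3]=[N:8][c:6]1ccc(-c2cccc(Cl)c2)c[n:7]1`. Its one other substituent is an aryl group on the ring carbon para to C6. That carbon is meta to N7, with one unsubstituted ring carbon between them. The aryl group is a phenyl ring with a chlorine meta to the link between the two rings. Neither C6 nor N7 carries it.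

The whole step, with labels: `Clc1cccc(-c2cc[c:6]([N:8]=[N+:3]=[N-:9])[n:7]c2)c1>>Clc1cccc(-c2cc[c:6]3[n:8][n:3][n:9][n:7]3c2)c1`. Everything happens inside the one molecule, with no second partner. N7-N9 forms, and C6-N8 gains double-bond character in the same step. As drawn, nothing breaks, and the formal charges of the azide group are gone from the product.

The product is `Clc1cccc(-c2cc[c:6]3[n:8][n:3][n:9][n:7]3c2)c1`. It has a five-membered ring of four nitrogens and one carbon, fused to the six-membered pyridine ring. The two rings share C6 and N7. Going round the new ring, the atoms are C6, N8, N3, N9 and N7, so all three azide nitrogens end up as ring atoms. N7 now has a bond to N9 and belongs to both rings. The chlorophenyl group stays on the same pyridine carbon, para to C6, and its chlorine stays meta to the link.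

As drawn, this reaction is an azide-tetrazole ring closure; a card of that class is counted over 53 such reactions that we have computed ourselves, each with a path that joins its two ends; all of them start from a 2-azidopyridine with a group at position 5. A barrier counts from the minimum at the reactant end of the path; all energies are electronic, at ωB97M-V/def2-TZVP//B3LYP-D3(BJ)/def2-SVP in the gas phase. From 19.9 kcal/mol to 20.5 kcal/mol run the middle eight tenths of the card's barriers; the median of all is 20.2 kcal/mol. With each member left out in turn, the median of the others misses its barrier by 0.2 kcal/mol on the mean and comes within two kcal/mol for 100% of them. For this reaction the estimate, the median of the other members, is 20.2 kcal/mol. Its calculated barrier is 20.3 kcal/mol. This barrier lies inside the span in which eight of ten of the card's barriers lie. The estimate came out 0.1 kcal/mol too low, a miss about as large as the card's mean error of 0.2 kcal/mol. At the saddle point, N7-N9 measures 1.97 Å to 1.98 Å in eight of ten of the card's reactions, 1.98 Å by the card's estimate and 1.97 Å in the calculation. Judged by how far the bond changes have come, the transition state is early.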